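The first thought on seeing the two structures would be that both molecules should be electron-poor and that neither should be well polarized toward the other. The step in question is `O=c1o[cH:2][cH:3][cH:6][cH:7]1.C[C:8](C=O)=[CH2:9]>>C[C@@:8]1(C=O)[C@H:7]2C(=O)O[C@H:2]([CH:3]=[CH:6]2)[CH2:9]1`. The step drawn here, read from left to right, is a Diels-Alder reaction of a 2-pyrone with an alkene. Here partner A is `O=c1[cH:7][cH:6][cH:3][cH:2]o1`, which bears C2, C3, C6 and C7, and partner B is `[CH2:9]=[C:8](C)C=O`, which bears C8 and C9. Partner A is a six-membered ring, with C2 next to the ring oxygen and C7 next to the carbonyl carbon. In partner B, C9 is a terminal methylene and C8 bears the methyl group and the aldehyde group. Two bonds form, C7-C8 and C2-C9, and the product is a bicyclic lactone. C6-C3 rises to a double bond, while C3-C2, C7-C6 and C8-C9 each drop to a single bond. The transition state has the s-cis shape: the non-reacting carbonyl group on C8 has its oxygen on the same side of its bond to C8 as the double bond C8-C9.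

The forecaster reasoned that this mismatch should raise the electronic barrier. The forecaster expected the loss of delocalization in the lactone ring to raise it further. The entropy cost of bringing two molecules into a tight bicyclic transition state should add to that. The forecaster judged that the two forming bonds should be quite unequal. The forecaster thought that C2 should carry the larger coefficient of the diene, so the unencumbered methylene C9 should reach it at a short distance. The forecaster expected C7-C8 to stay long, since the fully substituted C8 should meet C7 with a weaker orbital match. The forecaster concluded that the transition state would sit early, since the second bond would be so loosely formed.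

Now the energies. Energies are given in free energy (low modes after Grimme, 1 atm) at ωB97M-V/def2-TZVP//B3LYP-D3(BJ)/def2-SVP in the gas phase and a barrier is counted from the separated molecules, unless something else is named. For the climb to the saddle point, the calculation gives a barrier that comes to 34.0 kcal/mol in free energy (low modes after Grimme, 1 atm) above the separated molecules at ωB97M-V/def2-TZVP//B3LYP-D3(BJ)/def2-SVP in the gas phase. The blind forecast of 32.0 kcal/mol for the barrier in free energy (low modes after Grimme, 1 atm) above the separated molecules at ωB97M-V/def2-TZVP//B3LYP-D3(BJ)/def2-SVP in the gas phase proved 2.0 kcal/mol too low, which counts as a hit. The step as a whole has a reaction energy that comes to -8.3 kcal/mol in free energy (low modes after Grimme, 1 atm) between the separate, relaxed molecules of the two sides at ωB97M-V/def2-TZVP//B3LYP-D3(BJ)/def2-SVP in the gas phase.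

The geometry comes next. The optimised saddle point has a C7-C8 distance of 2.71 Å at the transition state. The forecast of 2.60 Å for C7-C8 proved 0.11 Å too short, which counts as a hit. Its partner bond stands at a C2-C9 distance of 1.94 Å. The forecast of 2.10 Å for C2-C9 proved 0.16 Å too long. The two bonds then settle at a C7-C8 distance of 1.58 Å at the product end of the path and a C2-C9 distance of 1.54 Å.

Bonding gives a second view of the same structure. Charges are IAO charges and bond orders are Wiberg bond orders in the IAO basis, at B3LYP-D3(BJ)/def2-SVP. The saddle point carries C7-C8 with a bond order of 0.18 at the transition state and C2-C9 with a bond order of 0.52. In the ring, the computed structure has C6-C3 with a bond order of 1.46, C7-C6 with a bond order of 1.43 and C3-C2 with a bond order of 1.28, and the alkene of partner B has C8-C9 with a bond order of 1.37. The path has a single stage, with a synchronicity of 0.55 at the transition state. Along the path C2-C9 changes before C7-C8. C7-C8 stands at 20% of its change in bond order at the transition state, and C2-C9 stands at 53% of its change in bond order. The two forming bonds have made 36% of their change in bond order on average. The blind forecast that the transition state would be early holds: the saddle point is early.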